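The ring of atoms in which the bonds change has five members at the saddle point of this reaction: `Clc1ccc(/[CH:3]=[S+:8]/[O-:6])cc1.CS[C:2]#[CH:4]>>CS[C:2]1=[CH:4][O:6][S:8][C@H:3]1c1ccc(Cl)cc1`. One partner, `[O-:6]/[S+:8]=[CH:3]/c1ccc(Cl)cc1`, supplies three of those atoms as a chain. C3 bears a hydrogen and a benzene ring with a chlorine atom opposite the point of attachment, and it is joined by a double bond to S8. S8 in turn holds O6 by a single bond, and as drawn S8 carries a formal positive charge and O6 a formal negative charge. The other partner, `[CH:4]#[C:2]SC`, supplies the remaining two atoms. C2 and C4 are the carbons of a triple bond; C2 bears a methylthio group and C4 a hydrogen. The chain has two ends, C3 and O6, and the triple bond offers two carbons. Which carbon meets which end? In the product as drawn, `CS[C:2]1=[CH:4][O:6][S:8][C@H:3]1c1ccc(Cl)cc1`, C3 is bonded to C2, the carbon with the methylthio group, and O6 is bonded to C4, the carbon with the hydrogen. Walking round the product ring gives C2, C4, O6, S8, C3 and back to C2. C3 now has four single bonds, to its hydrogen, the benzene ring, S8 and C2, and it is drawn as a defined stereocentre. The double bond of the product lies between C2 and C4, with the methylthio group still on C2 and the hydrogen still on C4. S8 has two single bonds, to C3 and O6, and neither S8 nor O6 carries a formal charge in the product. O6-S8 is drawn as a single bond on both sides of the arrow. Every atom of both partners ends up in the product. No structure was relaxed in a solvent: each number there rests on single points at the gas-phase geometries and is set against the gas phase; energies are electronic, at B3LYP-D3(BJ)/def2-SVP, the barrier counted from the complex of the two partners; 0.5 kcal/mol or less counts as about the same. The calculation assigns this step a barrier of 15.1 kcal/mol in the gas phase. In the conductor-like model acetonitrile raises the barrier by 0.3 kcal/mol and toluene raises it by 0.1 kcal/mol: both count as about the same as in the gas phase. In SMD acetonitrile lowers the barrier by 0.6 kcal/mol and toluene lowers it by 0.5 kcal/mol: the second counts as about the same as in the gas phase. For acetonitrile SMD leaves the barrier 0.9 kcal/mol below the conductor-like model's, the larger of the two gaps between the models. Charges are IAO charges. The labelled atoms are C3, S8 and O6 of the chain and C2 and C4 of the triple bond: C3-C2 and O6-C4 form, C3-S8 drops to a single bond and C2-C4 drops to a double bond. Signs aside, the labelled atoms bear 0.41 e less charge at the transition state than at the reactant end of the path. Take 100 steps computed alike whose labelled atoms bear over 0.10 e less charge, signs aside, at the transition state: acetonitrile in the conductor-like model lowers the barrier in 31 of them, leaves it about the same in 35 and raises it in 34; this step is among the 35 with about the same barrier; in SMD acetonitrile lowers this step's barrier.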